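The bonds to be made and broken stand in the reaction itself, `O=[C:5]=[CH:8]Br.CCC[CH:6]=[O:7]>>CCC[C@H:6]1[C@@H:8](Br)[C:5](=O)[O:7]1`. Two bonds form, C8-C6 and C5-O7. No bond breaks outright: C8-C5 drops to a single bond, and C6-O7 drops to a single bond.

What does each molecule bring? The ketene `O=[C:5]=[CH:8]Br` has two double bonds at C5, one to an unlabelled oxygen and one to C8. C8 carries the bromine and one hydrogen. The aldehyde `CCC[CH:6]=[O:7]` has C6 doubly bonded to O7, and C6 also carries one hydrogen and a propyl chain.

What do these atoms build? C8 joins C6 and C5 joins O7, so a ring closes through C5, C8, C6 and O7. The product `CCC[C@@H:6]1[O:7][C:5](=O)[C@@H:8]1Br` has a four-membered ring of three carbons and one oxygen. Every bond of that ring is drawn single: C8-C6, C5-O7, C8-C5 and C6-O7.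

What stays outside the ring? The unlabelled oxygen stays doubly bonded to C5, the bromine stays on C8 and the propyl chain stays on C6. The product holds every atom of both molecules, and no hydrogen changes its carbon. The reactants as drawn hold three double bonds and the product holds one. No formal charge is drawn on any structure.

How does each labelled atom change its surroundings? C8 has three neighbours in the ketene and four in the product, and C6 has three in the aldehyde and four in the product. C5 goes from two neighbours to three, and O7 goes from one to two. Both C8 and C6 are drawn with a defined configuration in the product.

How high is the barrier to closing this ring?

Energies are electronic, at B3LYP-D3(BJ)/def2-SVP; the barrier is counted from the complex of the two partners; each number in a solvent rests on single points at the gas-phase geometries and is set against the gas phase; 0.5 kcal/mol or less counts as about the same. The calculation gives this step a barrier of 23.4 kcal/mol in the gas phase.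

In acetonitrile the conductor-like model lowers the barrier by 1.3 kcal/mol and SMD lowers it by 2.1 kcal/mol. In toluene the conductor-like model lowers the barrier by 0.7 kcal/mol and SMD lowers it by 1.1 kcal/mol. In the conductor-like model the barrier comes out 0.6 kcal/mol lower in acetonitrile than in toluene.

The charges are IAO charges. The labelled atoms are C5 and C8 of the ketene and C6 and O7 of the aldehyde; C8-C6 and C5-O7 form at them, C8-C5 drops to a single bond and C6-O7 drops to a single bond. The labelled atoms bear 0.12 e less charge, whatever its sign, at the transition state than at the reactant end of the path. In every 100 steps computed alike whose labelled atoms bear over 0.10 e less charge, signs aside, at the transition state, acetonitrile in the conductor-like model lowers the barrier in 31, raises it in 33 and leaves it about the same in 36: this step belongs to the 31 with the lower barrier; in SMD acetonitrile lowers this step's barrier.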